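Start with what the drawings alone can tell. The diene is `CC[C:1]1=[CH:4][CH:9]=[CH:8]C1`, a ring of five atoms. C1 carries the ethyl group, C4, C9 and C8 each carry one hydrogen, and a ring methylene links C8 back to C1. Its partner is `CC(=O)OC[CH:6]=[O:5]`, where C6 is the carbonyl carbon, O5 the carbonyl oxygen, and the acetoxymethyl group stands on C6. Each molecule thus has one substituted reacting atom, C1 on the diene and C6 on the partner.

Which atoms join? Two pairings are open. The meta pairing is drawn in `CC[C:1]1=[CH:4][CH:9]=[CH:8]C1.CC(=O)OC[CH:6]=[O:5]>>CC[C@:1]12C[C@H:8]([CH:9]=[CH:4]1)[C@@H:6](COC(C)=O)[O:5]2`, where C8-C6 forms and C1-O5 forms. The ortho pairing is drawn in `CC[C:1]1=[CH:4][CH:9]=[CH:8]C1.CC(=O)OC[CH:6]=[O:5]>>CC[C@:1]12C[C@H:8]([CH:9]=[CH:4]1)[O:5][C@@H:6]2COC(C)=O`, where C1-C6 forms and C8-O5 forms. Along the way C6-O5 drops to a single bond, C4-C9 rises to a double bond, C1-C4 drops to a single bond and C8-C9 drops to a single bond. Each pairing comes in an endo and an exo form, named by the acetoxymethyl group, and at every transition state the reacting atoms form a ring of six atoms. That makes four paths: exo meta, endo meta, exo ortho and endo ortho.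

What could anyone say about them from the structures alone? The forecaster reasoned that the ethyl group on C1 would act as a donor and would push the largest occupied-orbital amplitude onto C8. It reasoned that the empty orbital of the aldehyde would sit mainly on C6, so the best match should join C8 to C6 and C1 to O5. The forecaster judged that both ortho paths would lie above both meta paths. The forecaster argued that the saturated acetoxymethyl group would offer no stabilising overlap in the endo arrangement, so exo should lie below endo within each pairing. It expected that the endo ortho path would be the highest of the four.

Unless the sentence names something else, read every energy as electronic energy at ωB97M-V/def2-TZVP on geometries from B3LYP-D3(BJ)/def2-SVP in the gas phase and every barrier as measured from the separated molecules. The blind forecast that the barriers would rise in the order the exo meta path, the endo meta path, the exo ortho path and the endo ortho path does not hold: in rising order of the barrier in electronic energy above the separated molecules at ωB97M-V/def2-TZVP//B3LYP-D3(BJ)/def2-SVP in the gas phase: the endo meta path, 14.8 kcal/mol; the exo meta path, 16.7 kcal/mol; the endo ortho path, 18.1 kcal/mol; the exo ortho path, 21.3 kcal/mol. Across the four paths the calculation finds a range of 6.5 kcal/mol between the lowest and the highest value of the barrier in electronic energy above the separated molecules at ωB97M-V/def2-TZVP//B3LYP-D3(BJ)/def2-SVP in the gas phase in the series.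

The next thing to know concerns the bonds at the saddle point. The bond orders are of Wiberg's kind, in the IAO basis, at B3LYP-D3(BJ)/def2-SVP. How far has each path come? The transition state is central in all four paths. C8-C6 stands at 54% of its change in bond order at the transition state of the endo meta path, while C1-O5 stands at 32% of its change in bond order. Does the exo form change those figures? C8-C6 stands at 53% of its change in bond order at the transition state of the exo meta path, while C1-O5 stands at 32% of its change in bond order. The ortho pairing puts other atoms into the new bonds, and each of its paths needs its own reading. C1-C6 stands at 52% of its change in bond order at the transition state of the endo ortho path, and C8-O5 stands at 40% of its change in bond order. C1-C6 stands at 52% of its change in bond order at the transition state of the exo ortho path, and C8-O5 stands at 40% of its change in bond order.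

What of the two meta paths, which share their bonds and differ in form? The endo meta path is favoured over the exo meta path, of the paths computed. Within this pair, the barrier in electronic energy above the separated molecules at ωB97M-V/def2-TZVP//B3LYP-D3(BJ)/def2-SVP in the gas phase of the exo meta path lies 1.9 kcal/mol above that of the endo meta path. And across the pairings, with the endo form held in common? The barrier in electronic energy above the separated molecules at ωB97M-V/def2-TZVP//B3LYP-D3(BJ)/def2-SVP in the gas phase of the endo meta path lies 3.3 kcal/mol below that of the endo ortho path.

Does one new bond stand apart from its partner on the meta paths? C8-C6 is further along than C1-O5 at the transition state of the endo meta path, and at the transition state of the exo meta path, C1-O5 is less advanced than C8-C6. How even are the two new bonds on all four paths? In rising order of the synchronicity at the transition state: the exo meta path, 0.74, and the endo meta path, 0.75, about the same; the endo ortho path, 0.87, and the exo ortho path, 0.87, about the same.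

A careful reader will also ask what the barriers look like at the level used for the geometries. There the meta pair shows a 10.5 kcal/mol barrier in electronic energy above the separated molecules at B3LYP-D3(BJ)/def2-SVP in the gas phase on the endo meta path and a 12.9 kcal/mol barrier in electronic energy above the separated molecules at B3LYP-D3(BJ)/def2-SVP in the gas phase on the exo meta path. The ortho pair shows a 14.1 kcal/mol barrier in electronic energy above the separated molecules at B3LYP-D3(BJ)/def2-SVP in the gas phase on the endo ortho path and a 16.9 kcal/mol barrier in electronic energy above the separated molecules at B3LYP-D3(BJ)/def2-SVP in the gas phase on the exo ortho path.

Now the reaction energies. In rising order of the reaction energy in electronic energy between the separate, relaxed molecules of the two sides at ωB97M-V/def2-TZVP//B3LYP-D3(BJ)/def2-SVP in the gas phase: the endo meta path, -16.3 kcal/mol, and the exo meta path, -15.7 kcal/mol, about the same; the endo ortho path, -13.3 kcal/mol, and the exo ortho path, -12.5 kcal/mol, about the same. Does the reaction energy go along with the barrier here? Among the four paths, in every pair that differs in both, the lower barrier in electronic energy above the separated molecules at ωB97M-V/def2-TZVP//B3LYP-D3(BJ)/def2-SVP in the gas phase goes with the lower reaction energy between the separate, relaxed molecules of the two sides; in two further pairs the barrier differs though the reaction energy does not.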